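Given `O=CC[C@H:2]1C[NH:7]1>>O=CC[C-:2]1C[NH2+:7]1`, with N7-H2 to form and C2-H2 to break, what barrier does this step have in two kinds of calculation, and where does it stand among the steps of its class? A hydrogen-nitrogen bond forms and a carbon-hydrogen bond breaks: this pattern the step shares with the other members of its class, steps that start from one molecule, all from two public data sets, all recomputed alike. In the steps of one class the same bonds change and the same ones share an atom; the members have at most 9 non-hydrogen atoms.

The reactant `O=CC[C@H:2]1C[NH:7]1` is a single neutral molecule built on a three-membered ring of C2, N7 and an unlabelled methylene carbon. Outside the ring, C2 carries a two-carbon side chain: a methylene group joined to an aldehyde group. C2 is a stereocentre as drawn, and its four neighbours are H2, N7, the ring methylene and the side-chain methylene. N7 is an amine nitrogen with no formal charge, bonded to C2, to the ring methylene and to one hydrogen of its own. The hydrogen that changes partner, H2, passes between two ring atoms that are bonded directly to each other: C2-H2 breaks and N7-H2 forms in the same step, with no second molecule taking part. In the product `O=CC[C-:2]1C[NH2+:7]1`, N7 bears two hydrogens and a formal positive charge, while C2 bears no hydrogen and a formal negative charge, and the drawing marks no stereocentre at C2.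

Gas phase, electronic energies, barriers from the minimum at the reactant end of the path; the geometries come from B3LYP-D3(BJ)/def2-SVP. Between B3LYP/def2-SVP and B3LYP-D3(BJ)/def2-SVP this step's barrier moves by -0.6 kcal/mol: from 78.4 kcal/mol to 77.8 kcal/mol. Among the 223 steps of its class computed alike the median move is -0.2 kcal/mol; between -0.6 kcal/mol and +0.2 kcal/mol lie eight of ten: this step lies at the lower edge of that span. In the median the class hardly moves, by -0.2 kcal/mol: what matters is the allowance; the barrier at B3LYP-D3(BJ)/def2-SVP of a next step computed alike is estimated by its barrier at B3LYP/def2-SVP with the class's median added, give or take 0.4 kcal/mol: the sum lay that near in eight of ten or more of the steps counted. With nothing added this step's barriers at B3LYP/def2-SVP and at B3LYP-D3(BJ)/def2-SVP lie 0.6 kcal/mol apart; with the median added the sum reads 78.2 kcal/mol and misses by 0.4 kcal/mol: within the allowance. This step is one of the 223 steps counted.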